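`Clc1ccc([CH:9]=[N+:5]=[N-:7])cc1.FC(F)[C:2]#[CH:3]`

The diazo carbon C9 of `Clc1ccc([CH:9]=[N+:5]=[N-:7])cc1` carries a chlorophenyl group and one hydrogen, and its neighbour N5 links it to the terminal nitrogen N7. In the alkyne `FC(F)[C:2]#[CH:3]`, C2 bears a difluoromethyl group and C3 bears a hydrogen. The step as drawn is `Clc1ccc([CH:9]=[N+:5]=[N-:7])cc1.FC(F)[C:2]#[CH:3]>>FC(F)[C:2]1=[CH:3][N:7]=[N:5][C@H:9]1c1ccc(Cl)cc1`. The step drawn here, read from left to right, is a 1,3-dipolar cycloaddition of a diazo compound to an alkyne. Two bonds form, C9-C2 and N7-C3. C9-N5 drops to a single bond, and C2-C3 goes from triple to double as drawn. The product `FC(F)[C:2]1=[CH:3][N:7]=[N:5][C@H:9]1c1ccc(Cl)cc1` has a five-membered ring of C9, C2, C3, N7 and N5.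

The forecaster reasoned that delocalisation into the chlorophenyl group should make the diazo carbon a less reactive nucleophile. It reasoned that the difluoromethyl group should lower the empty orbital of the alkyne and favour attack by the filled orbital of the dipole. The forecaster argued that this polarisation should steer C9 toward C3, so that joining C9 to C2 would carry a penalty. The forecaster expected a barrier raised by these effects. It expected a strongly exothermic step, tempered by lost conjugation between the aryl group and the diazo carbon and by a non-aromatic product tautomer.

How high, then, is the barrier? What follows is electronic energy at ωB97M-V/def2-TZVP on geometries from B3LYP-D3(BJ)/def2-SVP in the gas phase wherever nothing else is named, with each barrier counted from the separated molecules. The saddle point of this step stands at an 11.3 kcal/mol barrier in electronic energy above the separated molecules at ωB97M-V/def2-TZVP//B3LYP-D3(BJ)/def2-SVP in the gas phase. The blind forecast of 18.0 kcal/mol for the barrier in electronic energy above the separated molecules at ωB97M-V/def2-TZVP//B3LYP-D3(BJ)/def2-SVP in the gas phase lies 6.7 kcal/mol over the calculated value.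

Zero-point energy is the first term to enter, and with it the step shows a 12.3 kcal/mol barrier in electronic energy with zero-point energy above the separated molecules at ωB97M-V/def2-TZVP//B3LYP-D3(BJ)/def2-SVP in the gas phase. The enthalpy of activation is the difference in enthalpy between the saddle point and the separated molecules at a given temperature. This step has an 11.9 kcal/mol barrier in enthalpy above the separated molecules at ωB97M-V/def2-TZVP//B3LYP-D3(BJ)/def2-SVP in the gas phase. Free energy comes next, where the harmonic treatment yields a 24.8 kcal/mol barrier in free energy (harmonic, 1 atm) above the separated molecules at ωB97M-V/def2-TZVP//B3LYP-D3(BJ)/def2-SVP in the gas phase. Treating the low modes after Grimme gives a 25.9 kcal/mol barrier in free energy (low modes after Grimme, 1 atm) above the separated molecules at ωB97M-V/def2-TZVP//B3LYP-D3(BJ)/def2-SVP in the gas phase. A change of standard state, with harmonic modes, leaves a 23.0 kcal/mol barrier in free energy (harmonic, 1 M) above the separated molecules at ωB97M-V/def2-TZVP//B3LYP-D3(BJ)/def2-SVP in the gas phase. The same change of standard state, with the low modes after Grimme, brings a 24.0 kcal/mol barrier in free energy (low modes after Grimme, 1 M) above the separated molecules at ωB97M-V/def2-TZVP//B3LYP-D3(BJ)/def2-SVP in the gas phase.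

The geometries can also stay fixed while the method changes. Across the methods, on the geometries optimised at B3LYP-D3(BJ)/def2-SVP, the saddle point's and those of the minima on both sides, the barrier in electronic energy above the separated molecules in the gas phase comes to 7.3 kcal/mol at B3LYP-D3(BJ)/def2-SVP, 5.8 kcal/mol at B3LYP-D3(BJ)/6-31G(d), 6.7 kcal/mol at PBE0-D3(BJ)/def2-SVP and 11.3 kcal/mol at ωB97M-V/def2-TZVP. Going from B3LYP-D3(BJ)/def2-SVP to B3LYP-D3(BJ)/6-31G(d)//B3LYP-D3(BJ)/def2-SVP, in electronic energy in the gas phase, lowers the barrier, counted from the separated molecules, by 1.5 kcal/mol. Going from B3LYP-D3(BJ)/def2-SVP to PBE0-D3(BJ)/def2-SVP//B3LYP-D3(BJ)/def2-SVP, in electronic energy in the gas phase, moves the barrier, counted from the separated molecules, by 0.6 kcal/mol, which counts as about the same.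

What remains is where the step leads. The path has a reaction energy in electronic energy between the minima at the two ends of the path at B3LYP-D3(BJ)/def2-SVP in the gas phase that comes to -45.9 kcal/mol. The calculation also yields a reaction energy in electronic energy between the minima at the two ends of the path at ωB97M-V/def2-TZVP//B3LYP-D3(BJ)/def2-SVP in the gas phase that comes to -50.5 kcal/mol. The separated species show a reaction energy in electronic energy between the separate, relaxed molecules of the two sides at ωB97M-V/def2-TZVP//B3LYP-D3(BJ)/def2-SVP in the gas phase that comes to -56.5 kcal/mol. The blind forecast of -42.0 kcal/mol for the reaction energy in electronic energy between the separate, relaxed molecules of the two sides at ωB97M-V/def2-TZVP//B3LYP-D3(BJ)/def2-SVP in the gas phase lies 14.5 kcal/mol over the calculated value.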